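The reactant carries an acetate ester and, on the carbon next to the methylene group of its alcohol part, a hydroxyl group: `C[C:5](OC[CH:4](C)O)=[O:1]>>C[C:5]1([OH:1])OC[C:4]1(C)O`.

The class of this step gathers steps that start from one molecule, drawn from two public data sets and recomputed at one level, in each of which, as here, a carbon-carbon bond forms, a hydrogen-oxygen bond forms, a carbon-hydrogen bond breaks and a carbon-oxygen double bond becomes a single bond. Membership goes by the changing bonds and by which of them share an atom, not by what else the molecule bears; the largest member has 10 non-hydrogen atoms.

What sits at the two carbons that react? C5 is the carbonyl carbon of the acetate group: it bears a methyl group, the ester oxygen and O1, its doubly bonded oxygen. C4 is the alcohol carbon: it bears a hydroxyl group, a methyl group and H4, and a methylene group links it to the ester oxygen.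

Which bonds change between these atoms? C4 and C5 share no bond in the reactant, and C4-C5 forms. C4-H4 breaks and O1-H4 forms, with the hydrogen passing from carbon to the carbonyl oxygen. C5-O1 drops to a single bond.

What is new in the product? It has a four-membered ring made of C4, C5, the ester oxygen and the methylene carbon. O1 and H4 form a hydroxyl group on C5, and C4 bears C5 in the place of H4.

In this class one molecule passes through the saddle point; its barriers here are measured from the minimum at the reactant end of the path, at B3LYP-D3(BJ)/def2-SVP, gas phase, on that level's own geometries and harmonic frequencies. The zero-point energy is the vibrational energy left at absolute zero; the saddle point's share less the starting point's is added to the electronic barrier. -4.0 kcal/mol: that is the correction of this step, whose barrier is 92.5 kcal/mol in electronic energy and 88.5 kcal/mol with zero-point energy. 96 steps of the class are counted: their median correction is -3.5 kcal/mol, and four of five run from -4.5 kcal/mol to -2.6 kcal/mol; this step's correction lies inside that range. On a further step of the class take 3.5 kcal/mol off the electronic barrier and keep a margin of 1.0 kcal/mol: that held in at least four of five counted steps. Here: 89.0 kcal/mol with the median correction, 88.5 kcal/mol by the calculation: 0.5 kcal/mol apart, inside the margin.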